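`CC[N+:3](=[CH2:4])[O-:5].c1coc([C:7]#[N:8])n1`

The one change on the board today is the group on C7: an oxazol-2-yl ring in `N#Cc1ncco1`, a trifluoromethyl group in `N#CC(F)(F)F`. Everything else stays as it was, and each partner meets `C=[N+]([O-])CC`. Let us write both reactions out in full: `CC[N+:3](=[CH2:4])[O-:5].c1coc([C:7]#[N:8])n1>>CC[N:3]1[CH2:4][N:8]=[C:7](c2ncco2)[O:5]1` and `CC[N+:3](=[CH2:4])[O-:5].FC(F)(F)[C:7]#[N:8]>>CC[N:3]1[CH2:4][N:8]=[C:7](C(F)(F)F)[O:5]1`. Reading the drawings, we see two bonds form, C4-N8 and O5-C7, and a ring of five atoms closes, with N3, C4, N8, C7 and O5 in it. C4-N3 drops to a single bond, and C7-N8 drops from a triple to a double bond. So the group we changed sits directly on a reacting atom: C7 takes on the new bond to O5.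

What do we want to know? How high is the barrier for each member? What happens at C7, and what happens at the other new bond? How evenly do the two bonds change?

From here on, what follows is electronic energy at ωB97M-V/def2-TZVP on geometries from B3LYP-D3(BJ)/def2-SVP in the gas phase wherever nothing else is named, with each barrier counted from the separated molecules. The calculation finds that going from the oxazol-2-yl member to the trifluoromethyl member lowers the barrier in electronic energy above the separated molecules at ωB97M-V/def2-TZVP//B3LYP-D3(BJ)/def2-SVP in the gas phase by 5.8 kcal/mol, from 10.7 kcal/mol to 4.9 kcal/mol.

Let us look at the two transition states, one bond at a time. The group stands on C7. We start with O5-C7, at the atom that carries the change. In the optimised structures, O5-C7 at the transition state of the oxazol-2-yl member, 1.86 Å, is longer than that bond at the transition state of the trifluoromethyl member, 1.77 Å. Now we move to C4-N8, the new bond at N8, one atom along from C7. Here C4-N8 at the transition state of the oxazol-2-yl member, 2.07 Å, is shorter than that bond at the transition state of the trifluoromethyl member, 2.17 Å.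

Lengths are one measure, and we also want to ask how far the bonds have come. For that, the bond orders are of Wiberg's kind, in the IAO basis, at B3LYP-D3(BJ)/def2-SVP. The mean share of their change in bond order that the two forming bonds have made at the transition state of the oxazol-2-yl member, 40%, and that at the transition state of the trifluoromethyl member, 38%, are about the same. And how evenly do they change? As computed, the synchronicity at the transition state of the oxazol-2-yl member, 0.94, is larger than that at the transition state of the trifluoromethyl member, 0.84. Within the oxazol-2-yl member, O5-C7 and C4-N8 are about equally far along at the transition state of the oxazol-2-yl member. As for the position on the path, the transition state is early in both members.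

Where does the step end? The reaction energy in electronic energy between the separate, relaxed molecules of the two sides at ωB97M-V/def2-TZVP//B3LYP-D3(BJ)/def2-SVP in the gas phase for the oxazol-2-yl member, -31.1 kcal/mol, is higher than that for the trifluoromethyl member, -33.9 kcal/mol. A second pair of barriers comes from the method that made the geometries: the barrier in electronic energy above the separated molecules at B3LYP-D3(BJ)/def2-SVP in the gas phase for the trifluoromethyl member, 1.6 kcal/mol, is lower than that for the oxazol-2-yl member, 7.6 kcal/mol.

How do the barrier and the O5-C7 distance at the transition state go together in this pair?

In this pair the lower barrier in electronic energy above the separated molecules at ωB97M-V/def2-TZVP//B3LYP-D3(BJ)/def2-SVP in the gas phase goes with the shorter O5-C7 distance at the transition state.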